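Which bonds have to be made, and which have to give up bond order, when these two molecules react: `C[C:4]#[N+:8][O-:3].COC[C:9](C(=O)OC)=[CH2:1]>>COC[C@:9]1(C(=O)OC)[C:4](C)=[N:8][O:3][CH2:1]1`?

As drawn, from left to right, this step is a 1,3-dipolar cycloaddition of a nitrile oxide to an alkene.

Take the new bonds to begin with. Two bonds have to be made. C4-C9 forms between the carbon of the nitrile oxide and the substituted carbon of the alkene, and O3-C1 forms between the oxygen of the nitrile oxide and the methylene end of the alkene. No bond breaks outright. Two drawn multiple bonds give way: C4-N8 drops from a triple to a double bond, and C9-C1 drops to a single bond. N8-O3 is drawn single on both sides of the arrow.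

Now look at each molecule in turn. In the nitrile oxide, C4 carries a methyl group and is triply bonded to N8. N8 has a formal positive charge, and O3, the atom at the end of the chain, has a formal negative charge. The alkene has a bare methylene end, C1, which bears two hydrogens and no other substituent. Its other carbon, C9, carries two groups: a methyl ester, joined through its carbonyl carbon, and a methoxymethyl group, joined through its methylene carbon.

At the saddle point, the reacting atoms C4, N8, O3, C1 and C9 form a ring of five atoms.

The product is a neutral five-membered ring, closed by C4-C9 and O3-C1. The formal charges on N8 and O3 are gone, and C9 is now a stereocentre, drawn as one configuration, bearing the ester, the methoxymethyl group, C4 and C1.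

Both barriers count from the separated molecules, at B3LYP-D3(BJ)/def2-SVP in the gas phase, with geometries and harmonic frequencies of that level; in this class two molecules meet at the saddle point.

Vibrations keep half a quantum each even at absolute zero: the zero-point energy; its change on the way to the saddle point goes into the barrier.

6.6 kcal/mol in electronic energy, 8.2 kcal/mol with zero-point energy: a correction of +1.6 kcal/mol.

1,460 reactions counted for the class: a median correction of +0.8 kcal/mol, four in five between +0.2 kcal/mol and +1.2 kcal/mol.

What to try on a further reaction of the class: add 0.8 kcal/mol, allow a margin of 0.6 kcal/mol; at least four cases in five stayed inside that.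

This reaction's own sum, 7.4 kcal/mol, misses the computed 8.2 kcal/mol by 0.8 kcal/mol: outside the margin.

How often such an estimate holds was counted on some computed cases of the class; for further cases it may hold less often.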